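`CC(=O)[CH:1]=[N+:4]=[N-:6].COC(OC)[C:9]#[CH:2]`

A ring of five atoms, C1, N4, N6, C9 and C2, is where the bonds of this reaction change, here drawn for the acetyl member: `CC(=O)[CH:1]=[N+:4]=[N-:6].COC(OC)[C:9]#[CH:2]>>COC(OC)[C:9]1=[CH:2][C@H:1](C(C)=O)[N:4]=[N:6]1`. Three of these atoms come from the diazo compound, where C1, N4 and N6 stand in a chain, with the formal positive charge on N4 and the formal negative charge on N6. The other two come from the partner, `[CH:2]#[C:9]C(OC)OC`, where C9 and C2 are joined by a triple bond. C2 bears a hydrogen, and C9 bears a carbon with two methoxy groups and one hydrogen. This partner is the same in every member.

Two bonds form. C1-C2 forms between the carbon end of the chain and the hydrogen-bearing carbon of the partner, and N6-C9 forms between the nitrogen end of the chain and the other carbon of the triple bond. The two ends of the chain thus add across the triple bond, so a ring closes. C1-N4 drops to a single bond, and C2-C9 is drawn triple on one side of the arrow and double on the other. The drawn product, `COC(OC)[C:9]1=[CH:2][C@H:1](C(C)=O)[N:4]=[N:6]1`, has a five-membered ring with one double bond between N4 and N6 and one between C2 and C9, and C1 in that ring bears a hydrogen and the group that varies.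

That group is the one difference between the members, and it stands directly on C1, a reacting atom. Four diazo compounds carry it: `CC(=O)[CH:1]=[N+:4]=[N-:6]` with the acetyl group, `COC(=O)[CH:1]=[N+:4]=[N-:6]` with the methoxycarbonyl group, `CC[CH:1]=[N+:4]=[N-:6]` with the ethyl group and `C[CH:1]=[N+:4]=[N-:6]` with the methyl group. As drawn they fall into two pairs. In the acetyl and methoxycarbonyl members C1 is bonded to a carbonyl carbon, which carries a methyl group in the one and a methoxy group in the other. In both of these the carbonyl group is s-trans to the C1-N4 double bond at the transition state. In the ethyl and methyl members C1 is bonded to a saturated carbon, and the diazo compound holds no carbonyl group. The ring at the transition state has five atoms in all four members, and the same atoms take up the new bonds in each.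

Several questions are open. How high is the barrier in each member? Which quantities change from member to member along with it? How far have the new bonds come at the transition state?

Unless the sentence names something else, read every energy as electronic energy at ωB97M-V/def2-TZVP on geometries from B3LYP-D3(BJ)/def2-SVP in the gas phase and every barrier as measured from the separated molecules.

How high is the climb in each member? In rising order of the barrier in electronic energy above the separated molecules at ωB97M-V/def2-TZVP//B3LYP-D3(BJ)/def2-SVP in the gas phase: the ethyl member, 12.2 kcal/mol, and the methyl member, 12.5 kcal/mol, about the same; the acetyl member, 16.0 kcal/mol; the methoxycarbonyl member, 17.4 kcal/mol. Across the series the calculation finds a range of 5.2 kcal/mol between the lowest and the highest value of the barrier in electronic energy above the separated molecules at ωB97M-V/def2-TZVP//B3LYP-D3(BJ)/def2-SVP in the gas phase in the series. Beside it stands a range of 4.9 kcal/mol between the lowest and the highest value of the barrier in electronic energy above the separated molecules at B3LYP-D3(BJ)/def2-SVP in the gas phase in the series.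

The two ends of the reaction come next: how much energy separates the product from the reactants in each member? In rising order of the reaction energy in electronic energy between the separate, relaxed molecules of the two sides at ωB97M-V/def2-TZVP//B3LYP-D3(BJ)/def2-SVP in the gas phase: the ethyl member, -60.9 kcal/mol, and the methyl member, -60.5 kcal/mol, about the same; the acetyl member, -50.9 kcal/mol; the methoxycarbonyl member, -49.4 kcal/mol. Does the reaction energy go along with the barrier here?

Among the four members, in every pair that differs in both, the lower barrier in electronic energy above the separated molecules at ωB97M-V/def2-TZVP//B3LYP-D3(BJ)/def2-SVP in the gas phase goes with the lower reaction energy between the separate, relaxed molecules of the two sides.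

The next quantity is the distance across the new bond C1-C2 at the transition state. In rising order of the length of C1-C2 at the transition state: the acetyl member, 2.19 Å, and the methoxycarbonyl member, 2.20 Å, about the same; the ethyl member, 2.24 Å, and the methyl member, 2.24 Å, about the same. Does the C1-C2 distance go along with the barrier here?

Among the four members, in every pair that differs in both, the lower barrier in electronic energy above the separated molecules at ωB97M-V/def2-TZVP//B3LYP-D3(BJ)/def2-SVP in the gas phase goes with the longer C1-C2 distance at the transition state; in one further pair the barrier differs though that distance does not.

The other new bond is N6-C9. In rising order of the length of N6-C9 at the transition state: the acetyl member, 2.25 Å, and the methoxycarbonyl member, 2.26 Å, about the same; the ethyl member, 2.37 Å, and the methyl member, 2.37 Å, about the same. Does the N6-C9 distance go along with the barrier here?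

Among the four members, in every pair that differs in both, the lower barrier in electronic energy above the separated molecules at ωB97M-V/def2-TZVP//B3LYP-D3(BJ)/def2-SVP in the gas phase goes with the longer N6-C9 distance at the transition state; in one further pair the barrier differs though that distance does not.

Bond order is the next measure. By bond order is meant the Wiberg bond order in the IAO basis, at B3LYP-D3(BJ)/def2-SVP. How far have the two new bonds come in each pair of members? For the acetyl and methoxycarbonyl members, on average the two forming bonds stand at 29% of their change in bond order at the transition state of the acetyl member, and on average the two forming bonds stand at 28% of their change in bond order at the transition state of the methoxycarbonyl member. Turning to ethyl and methyl, on average the two forming bonds stand at 25% of their change in bond order at the transition state of the ethyl member, and on average the two forming bonds stand at 25% of their change in bond order at the transition state of the methyl member. The transition state is early in all four members. How evenly do the two forming bonds change in the four members? In rising order of the synchronicity at the transition state: the ethyl member, 0.82, and the methyl member, 0.82, about the same; the methoxycarbonyl member, 0.88, and the acetyl member, 0.89, about the same.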